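The groups beside the reacting atoms can be read straight off the drawing: `COC(=O)[C:4]#[N+:1][S-:8].c1coc([C:6]#[N:2])n1>>COC(=O)[c:4]1[n:1][s:8][c:6](-c2ncco2)[n:2]1`. The step drawn here, read from left to right, is a 1,3-dipolar cycloaddition of a nitrile sulfide to a cyano group. In the nitrile sulfide `COC(=O)[C:4]#[N+:1][S-:8]`, C4 carries a methyl ester group through its carbonyl carbon and is triple-bonded to N1. N1 bears the formal positive charge and links C4 to S8, the terminal atom with the formal negative charge. In the other molecule, `c1coc([C:6]#[N:2])n1`, the cyano group is C6 triple-bonded to N2, and C6 is attached to an oxazole ring at the ring carbon between the ring oxygen and the ring nitrogen. N2 is the terminal atom of that cyano group. Two bonds form between the molecules: C4-N2 joins the ester-bearing carbon to the cyano nitrogen, and S8-C6 joins the sulfur to the cyano carbon. The new five-membered ring holds C4, N1, S8, C6 and N2, with C4-N1 and N2-C6 as ring bonds in place of triple bonds; C4 bears the ester group, C6 bears the oxazole ring, and both formal charges are gone. Both barriers start from the separated molecules; B3LYP-D3(BJ)/def2-SVP, gas phase, is the level of geometries, harmonic frequencies and energies alike; in this class two molecules meet at the saddle point. Vibrations keep half a quantum each even at absolute zero: the zero-point energy; its change on the way to the saddle point goes into the barrier. +0.5 kcal/mol: that is the correction of this step, whose barrier is 3.2 kcal/mol in electronic energy and 3.7 kcal/mol with zero-point energy. Four in five of 38 counted steps of the class show a correction from +0.6 kcal/mol to +1.3 kcal/mol, median +0.9 kcal/mol; this step's correction lies under that range. A margin of 0.4 kcal/mol around the electronic barrier plus 0.9 kcal/mol took in at least four in five of these steps: keep it for a further step. Here: 4.1 kcal/mol by the sum, 3.7 kcal/mol by the calculation: 0.4 kcal/mol apart, inside the margin; the margin is the longer of that range's two sides from the median, so a step beyond the end nearer the median can still lie inside it.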